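Bonds to make and break in `COC/[CH:2]=[CH:5]/[CH2:8][S:7][C:1]#[N:9]>>COC[C@H:2]([CH:5]=[CH2:8])[N:9]=[C:1]=[S:7]`: N9-C2 forms and S7-C8 breaks. Reading the left side, S7 is bonded to the methylene carbon C8, C8 is joined to C5, and C5 is double-bonded to C2, the carbon that carries the methoxymethyl group. S7 also holds C1, which is triple-bonded to N9. That gives a chain of six atoms, N9, C1, S7, C8, C5, C2, with the two partners of the new bond at its ends. Other bonds change as drawn too: C5-C2 drops to a single bond, C8-C5 rises to a double bond, C1-S7 rises to a double bond, and N9-C1 goes from triple to double. On the right side, C2 carries four different groups: hydrogen, the methoxymethyl group, the vinyl group made from C5 and C8, and N9. The step drawn here, read from left to right, is a [3,3]-sigmatropic rearrangement of an allylic cyanate or thiocyanate to an isocyanate or isothiocyanate.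

At the saddle point the reacting atoms form a ring of six atoms. That saddle point and the minima on both sides were optimised at B3LYP-D3(BJ)/def2-SVP in the gas phase. Note to self: every other level in these notes is a single point on those structures. How high is the saddle point above the reactant? How far does that barrier differ from one level to the next? And where does the product land relative to the reactant at each level?

Unless something else is named, an energy here is an electronic energy at B3LYP-D3(BJ)/def2-SVP in the gas phase, and a barrier is counted from the reactant at its lowest located minimum.

Shifts come before barriers here. Starting with the other B3LYP entry that has a shift to note, with B3LYP-D3(BJ)/def2-SVP as the reference, B3LYP/6-31G(d)//B3LYP-D3(BJ)/def2-SVP gives a barrier, counted from the reactant at its lowest located minimum, that is 1.4 kcal/mol higher, in electronic energy in the gas phase. Moving on to the next functional in these notes, with B3LYP-D3(BJ)/def2-SVP as the reference, M06-2X/6-311+G(d,p)//B3LYP-D3(BJ)/def2-SVP gives a barrier, counted from the reactant at its lowest located minimum, that is 6.7 kcal/mol higher, in electronic energy in the gas phase. The remaining one completes the set: with B3LYP-D3(BJ)/def2-SVP as the reference, ωB97X-D/6-311+G(d,p)//B3LYP-D3(BJ)/def2-SVP gives a barrier, counted from the reactant at its lowest located minimum, that is 7.2 kcal/mol higher, in electronic energy in the gas phase.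

For the barriers themselves, level by level, keeping the structures of the saddle point and of the minima on both sides as B3LYP-D3(BJ)/def2-SVP gave them, the barrier in electronic energy above the reactant at its lowest located minimum in the gas phase is 18.8 kcal/mol at B3LYP-D3(BJ)/def2-SVP, 20.2 kcal/mol at B3LYP/6-31G(d), 19.8 kcal/mol at B3LYP-D3(BJ)/def2-TZVP, 25.5 kcal/mol at M06-2X/6-311+G(d,p) and 26.0 kcal/mol at ωB97X-D/6-311+G(d,p).

Now the product side, in the same order of levels. The rearrangement comes out with a reaction energy of -10.8 kcal/mol at B3LYP-D3(BJ)/def2-SVP in the gas phase, in electronic energy, between the reactant and the product, each at its lowest located minimum. Next in line stands a reaction energy of -8.8 kcal/mol at B3LYP/6-31G(d)//B3LYP-D3(BJ)/def2-SVP in the gas phase, in electronic energy, between the reactant and the product, each at its lowest located minimum. The step then carries a reaction energy of -5.9 kcal/mol at B3LYP-D3(BJ)/def2-TZVP//B3LYP-D3(BJ)/def2-SVP in the gas phase, in electronic energy, between the reactant and the product, each at its lowest located minimum. After that comes a reaction energy of -5.9 kcal/mol at M06-2X/6-311+G(d,p)//B3LYP-D3(BJ)/def2-SVP in the gas phase, in electronic energy, between the reactant and the product, each at its lowest located minimum. The set closes with a reaction energy of -6.5 kcal/mol at ωB97X-D/6-311+G(d,p)//B3LYP-D3(BJ)/def2-SVP in the gas phase, in electronic energy, between the reactant and the product, each at its lowest located minimum.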